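How high is the barrier of the step below, and how does that value vary across the levels of theory applied to the same structures?

The answer starts with the reaction as drawn: `C[C:6](=[O:8])/[CH:1]=[CH:5]/Cl.c1coc([CH:3]=[CH2:9])c1>>C[C:6]1=[CH:1][C@@H:5](Cl)[CH2:9][C@H:3](c2ccco2)[O:8]1`. C5 carries a chlorine. C1 carries a hydrogen and links C5 to C6. C6 carries a methyl group and is double-bonded to O8. On the other molecule, C3 carries the furan ring, attached through the ring carbon next to the ring oxygen, and C9 is a bare methylene end.

The step drawn here, read from left to right, is a hetero-Diels-Alder reaction of a heterodiene with an alkene.

C5-C9 and O8-C3 form. C1-C6 rises to a double bond, while C5-C1, C6-O8 and C9-C3 each drop to a single bond. The product holds a six-membered ring with one oxygen in it.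

From these structures the forecaster reasoned that the step would pair an acceptor with a donor. The carbonyl group and the chlorine should make the chloro enone the acceptor. The furan ring should make its alkene the donor. The chlorine on C5 should also lower the acceptor orbital of the enone and polarize the approach, and that should keep the barrier in check. On the energy of reaction, the forecaster reasoned that two pi bonds would be traded for two sigma bonds. It expected the product to lie below the separated molecules. The lost conjugation of the furan with its alkene should trim that gain, and the lost conjugation through the enone should trim it too.

For all that comes next, energies are given in electronic energy at ωB97M-V/def2-TZVP//B3LYP-D3(BJ)/def2-SVP in the gas phase and a barrier is counted from the separated molecules, unless something else is named. The calculation gives a 23.0 kcal/mol barrier in electronic energy above the separated molecules at ωB97M-V/def2-TZVP//B3LYP-D3(BJ)/def2-SVP in the gas phase.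

The blind forecast of 19.0 kcal/mol for the barrier in electronic energy above the separated molecules at ωB97M-V/def2-TZVP//B3LYP-D3(BJ)/def2-SVP in the gas phase came out 4.0 kcal/mol too low.

The same saddle point can also be read at other levels. Level after level on the same structures (the saddle point and the minima on both sides, from B3LYP-D3(BJ)/def2-SVP), the barrier in electronic energy above the separated molecules in the gas phase reads 14.7 kcal/mol at B3LYP-D3(BJ)/def2-SVP, 21.3 kcal/mol at B3LYP/6-31G(d), 13.8 kcal/mol at B3LYP-D3(BJ)/6-31G(d), 13.2 kcal/mol at PBE0-D3(BJ)/def2-SVP and 23.0 kcal/mol at ωB97M-V/def2-TZVP.

Taking the level of the geometry as the reference, from B3LYP-D3(BJ)/def2-SVP to B3LYP/6-31G(d)//B3LYP-D3(BJ)/def2-SVP the barrier, counted from the separated molecules, rises by 6.6 kcal/mol; both barriers are in electronic energy in the gas phase. Against that same reference, from B3LYP-D3(BJ)/def2-SVP to B3LYP-D3(BJ)/6-31G(d)//B3LYP-D3(BJ)/def2-SVP the barrier, counted from the separated molecules, moves by 0.9 kcal/mol: the two values count as about the same; both barriers are in electronic energy in the gas phase. A third comparison completes the set: from B3LYP-D3(BJ)/def2-SVP to PBE0-D3(BJ)/def2-SVP//B3LYP-D3(BJ)/def2-SVP the barrier, counted from the separated molecules, falls by 1.5 kcal/mol; both barriers are in electronic energy in the gas phase.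

The step ends in the ring product.

The path has a reaction energy of -25.4 kcal/mol in electronic energy between the minima at the two ends of the path at ωB97M-V/def2-TZVP//B3LYP-D3(BJ)/def2-SVP in the gas phase.

The same path has a reaction energy of -21.3 kcal/mol in electronic energy between the minima at the two ends of the path at B3LYP-D3(BJ)/def2-SVP in the gas phase.

The step also comes with a reaction energy of -30.4 kcal/mol in electronic energy between the separate, relaxed molecules of the two sides at ωB97M-V/def2-TZVP//B3LYP-D3(BJ)/def2-SVP in the gas phase.

The blind forecast of -17.0 kcal/mol for the reaction energy in electronic energy between the separate, relaxed molecules of the two sides at ωB97M-V/def2-TZVP//B3LYP-D3(BJ)/def2-SVP in the gas phase came out 13.4 kcal/mol too high.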